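Read from left to right, `CC/[N:8]=[N+:4](\C)[N-:3]C(C)=O.Br[C:2]#[CH:9]>>CC[N:8]1[N:4](C)[N:3](C(C)=O)[CH:9]=[C:2]1Br` sets an ethyl group on N8, a methyl group on N4 and an acetyl group on N3, with a bromine on C2 and a hydrogen on C9. N4 carries the formal positive charge and N3 the formal negative one, while N8 is joined to N4 by a double bond. C2 and C9 share a triple bond. As drawn, from left to right, this step is a 1,3-dipolar cycloaddition of an azimine to an alkyne. Two bonds form, N8-C2 and N3-C9, and N8-N4 drops to a single bond while C2-C9 drops to a double bond. The product `CCN1C(Br)=CN(C(C)=O)N1C` has a five-membered ring of three nitrogens and two carbons.

What the drawing leaves open is the height of the climb and the energy released at its end. The forecaster reasoned that the azimine was a reactive dipole with a small frontier-orbital gap. The acetyl group on N3 was expected to damp the nucleophilicity of that terminus. The bromine on C2 was expected to make the alkyne slightly more electrophilic. The forecaster concluded that these two effects would partly cancel. It reasoned that pairing N8 with the bromine-bearing carbon would give a polarity-matched transition state. The forecaster judged that the groups on the nitrogens would impede the approach a little. For the overall energy, the forecaster reasoned that two strong sigma bonds would be paid for by the alkyne pi bond and the weak pi system of the dipole. It argued that the high-energy dipole would gain much on becoming ordinary sigma-bonded linkages. The forecaster thought the product would lack the extra ring stabilisation that a triazole would gain. It also expected some repulsion between lone pairs on adjacent nitrogens.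

The sentences that follow describe one saddle point, quoted in several kinds of energy. Energies are given in electronic energy at ωB97M-V/def2-TZVP//B3LYP-D3(BJ)/def2-SVP in the gas phase, unless something else is named, and a barrier is counted from the separated molecules. The calculation gives a 13.6 kcal/mol barrier in electronic energy above the separated molecules at ωB97M-V/def2-TZVP//B3LYP-D3(BJ)/def2-SVP in the gas phase. The blind forecast of 13.0 kcal/mol for the barrier in electronic energy above the separated molecules at ωB97M-V/def2-TZVP//B3LYP-D3(BJ)/def2-SVP in the gas phase lies 0.6 kcal/mol under the calculated value and counts as a hit. Zero-point motion brings a 15.0 kcal/mol barrier in electronic energy with zero-point energy above the separated molecules at ωB97M-V/def2-TZVP//B3LYP-D3(BJ)/def2-SVP in the gas phase. The thermal correction then yields a 14.3 kcal/mol barrier in enthalpy above the separated molecules at ωB97M-V/def2-TZVP//B3LYP-D3(BJ)/def2-SVP in the gas phase. The move to free energy gives a 27.0 kcal/mol barrier in free energy (harmonic, 1 atm) above the separated molecules at ωB97M-V/def2-TZVP//B3LYP-D3(BJ)/def2-SVP in the gas phase. The treatment of low modes gives a 27.0 kcal/mol barrier in free energy (low modes after Grimme, 1 atm) above the separated molecules at ωB97M-V/def2-TZVP//B3LYP-D3(BJ)/def2-SVP in the gas phase.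

The standard state of a free energy for dissolved molecules is a fixed reference concentration of each species. On that footing the same saddle point stands at a 25.1 kcal/mol barrier in free energy (harmonic, 1 M) above the separated molecules at ωB97M-V/def2-TZVP//B3LYP-D3(BJ)/def2-SVP in the gas phase. The low-mode treatment there gives a 25.1 kcal/mol barrier in free energy (low modes after Grimme, 1 M) above the separated molecules at ωB97M-V/def2-TZVP//B3LYP-D3(BJ)/def2-SVP in the gas phase.

The path ends with a reaction energy of -63.5 kcal/mol in electronic energy between the minima at the two ends of the path at ωB97M-V/def2-TZVP//B3LYP-D3(BJ)/def2-SVP in the gas phase. The geometry level gives a reaction energy of -63.3 kcal/mol in electronic energy between the minima at the two ends of the path at B3LYP-D3(BJ)/def2-SVP in the gas phase. The separate molecules give a reaction energy of -70.0 kcal/mol in electronic energy between the separate, relaxed molecules of the two sides at ωB97M-V/def2-TZVP//B3LYP-D3(BJ)/def2-SVP in the gas phase. The blind forecast of -42.0 kcal/mol for the reaction energy in electronic energy between the separate, relaxed molecules of the two sides at ωB97M-V/def2-TZVP//B3LYP-D3(BJ)/def2-SVP in the gas phase lies 28.0 kcal/mol over the calculated value.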